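How does this sulfine add to this alkyne, which bonds change, and how high is the barrier on the way?

Good question; let us take it slowly and start at the reactant end, with nothing but the two structures in front of us. The reaction as drawn is `C[C:4](C)=[S+:1][O-:6].C[C:5]#[C:3]c1ccc(F)cc1>>C[C:4]1(C)[S:1][O:6][C:3](c2ccc(F)cc2)=[C:5]1C`. On the left of the arrow stand two molecules. In the sulfine `C[C:4](C)=[S+:1][O-:6]`, C4 carries two methyl groups and a double bond to S1; S1 bears a formal plus charge and is joined to O6, which bears a formal minus charge. In the alkyne `C[C:5]#[C:3]c1ccc(F)cc1`, C5 carries a methyl group, C3 carries the fluorophenyl ring, and C5-C3 is a triple bond.

The step drawn here, read from left to right, is a 1,3-dipolar cycloaddition of a sulfine (a thiocarbonyl oxide) to an alkyne.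

Now read the right-hand side atom by atom. C4 has picked up a new neighbour, C5, and O6 has picked up C3, so two bonds form: C4-C5 and O6-C3. C4-S1 drops to a single bond. C5-C3 is drawn double there. Walk around the drawn ring and you pass C4, S1, O6, C3 and C5 and return to C4: a ring of five atoms. The methyl groups and the fluorophenyl ring stay on their own carbons.

Two things remain open, and the drawings alone leave them open: where on the path does the transition state lie, and how high does it stand?

Some conventions come first. The level is B3LYP-D3(BJ)/def2-SVP in the gas phase and the energies are given in electronic energy, unless something else is named; a barrier is counted from the complex of the two partners. The charges are IAO charges and the bond orders are of Wiberg's kind, in the IAO basis.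

Start with the two gaps that must close, C4-C5 and O6-C3: at 1% of the stretch of the path in which the bonds change the electronic energy at B3LYP-D3(BJ)/def2-SVP in the gas phase is 16.2 kcal/mol above the complex of the two partners, with C4-C5 at 2.70 Å (bond order 0.05), O6-C3 at 2.57 Å (0.05).

Where does the transition state lie? The transition state comes at 37% of the stretch of the path in which the bonds change. Judged by how far the bond changes have come, the transition state is early.

How high does it stand? The climb comes out as a 25.4 kcal/mol barrier in electronic energy above the complex of the two partners at B3LYP-D3(BJ)/def2-SVP in the gas phase. Beside it stands a 32.4 kcal/mol barrier in electronic energy above the complex of the two partners at ωB97M-V/def2-TZVP//B3LYP-D3(BJ)/def2-SVP in the gas phase. The path runs in one stage.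

What do C4-C5 and O6-C3 look like on the other side of the transition state? At 74% of the stretch of the path in which the bonds change the electronic energy at B3LYP-D3(BJ)/def2-SVP in the gas phase is 1.9 kcal/mol above the complex of the two partners, with C4-C5 at 1.74 Å (bond order 0.85), O6-C3 at 1.83 Å (0.71).

The point at 74% of that stretch is not the path's end: its energy stands 46.7 kcal/mol above the minimum at the product end of the path. The calculation finds a -44.8 kcal/mol reaction energy in electronic energy between the minima at the two ends of the path at B3LYP-D3(BJ)/def2-SVP in the gas phase. The def2-SVP basis is too small for the bonds of oxidised sulfur. B3LYP-D3(BJ)/def2-SVP puts this step's reaction energy too low: on the same geometries ωB97M-V/def2-TZVP gives -38.6 kcal/mol.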